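In `N#Cc1ccc([N:5]=[N+:2]=[N-:4])cc1.c1coc([C:8]#[CH:3])c1>>N#Cc1ccc(-[n:5]2[n:2][n:4][cH:3][c:8]2-c2ccco2)cc1`, the two reacting molecules each bring a short unit of multiple bonds with a ring on one end. The azide is a chain of three nitrogens, N5, N2 and N4, with a formal positive charge on N2 and a formal negative charge on N4. N5 is bonded to a benzene ring, and that ring carries a cyano group at the position opposite N5. N4 is the open end of the chain and carries no substituent. The alkyne has a triple bond between C8 and C3. C8 is bonded to a furan ring, at the ring carbon next to the ring oxygen, while C3 carries a hydrogen atom. As drawn, from left to right, this step is a 1,3-dipolar cycloaddition of an azide to an alkyne. Two bonds form: N5-C8 and N4-C3. The drawn pairing joins the nitrogen that bears the benzene ring to the carbon that bears the furan ring. The product holds every atom of both molecules, and its new ring has five members, three nitrogens and two carbons, with the two substituents on neighbouring ring atoms.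

The saddle point of this step and the minima on both sides were optimised at B3LYP-D3(BJ)/def2-SVP, and each of the remaining levels is a single point on those structures. How high is the barrier at the level of the optimisation, and what does each single point give for it? Here the level is B3LYP-D3(BJ)/def2-SVP in the gas phase, energies are told in electronic energy and a barrier is measured from the separated molecules, save where something else is named. For the level of the optimisation, the calculation gives a barrier of 11.7 kcal/mol at B3LYP-D3(BJ)/def2-SVP in the gas phase, in electronic energy, above the separated molecules. The first single point yields a barrier of 19.0 kcal/mol at B3LYP/def2-SVP//B3LYP-D3(BJ)/def2-SVP in the gas phase, in electronic energy, above the separated molecules. The second brings a barrier of 18.4 kcal/mol at M06-2X/6-311+G(d,p)//B3LYP-D3(BJ)/def2-SVP in the gas phase, in electronic energy, above the separated molecules. The third comes to a barrier of 18.3 kcal/mol at ωB97M-V/def2-TZVP//B3LYP-D3(BJ)/def2-SVP in the gas phase, in electronic energy, above the separated molecules.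

What energy separates the two sides of the equation? The level of the optimisation assigns the step a reaction energy of -69.3 kcal/mol at B3LYP-D3(BJ)/def2-SVP in the gas phase, in electronic energy, between the separate, relaxed molecules of the two sides. The first single point yields a reaction energy of -61.5 kcal/mol at B3LYP/def2-SVP//B3LYP-D3(BJ)/def2-SVP in the gas phase, in electronic energy, between the separate, relaxed molecules of the two sides. The second brings a reaction energy of -69.2 kcal/mol at M06-2X/6-311+G(d,p)//B3LYP-D3(BJ)/def2-SVP in the gas phase, in electronic energy, between the separate, relaxed molecules of the two sides. The third comes to a reaction energy of -70.0 kcal/mol at ωB97M-V/def2-TZVP//B3LYP-D3(BJ)/def2-SVP in the gas phase, in electronic energy, between the separate, relaxed molecules of the two sides.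

How large is the step from the barrier at the level of the optimisation to each single-point barrier, and in which direction does it go? Taking the single points in the same sequence, going from B3LYP-D3(BJ)/def2-SVP to B3LYP/def2-SVP//B3LYP-D3(BJ)/def2-SVP, in electronic energy in the gas phase, raises the barrier, counted from the separated molecules, by 7.3 kcal/mol. For the second single point, going from B3LYP-D3(BJ)/def2-SVP to M06-2X/6-311+G(d,p)//B3LYP-D3(BJ)/def2-SVP, in electronic energy in the gas phase, raises the barrier, counted from the separated molecules, by 6.7 kcal/mol. For the third, going from B3LYP-D3(BJ)/def2-SVP to ωB97M-V/def2-TZVP//B3LYP-D3(BJ)/def2-SVP, in electronic energy in the gas phase, raises the barrier, counted from the separated molecules, by 6.6 kcal/mol.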